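In `c1ccc([C@H:9]([CH:7]=[CH2:1])[O:6][C:5]#[N:3])nc1>>c1ccc(/[CH:9]=[CH:7]/[CH2:1][N:3]=[C:5]=[O:6])nc1`, the bond to be made is N3-C1 and the bond to be broken is O6-C9. As drawn, from left to right, this step is a [3,3]-sigmatropic rearrangement of an allylic cyanate or thiocyanate to an isocyanate or isothiocyanate. The reactant `[CH2:1]=[CH:7][C@H:9]([O:6][C:5]#[N:3])c1ccccn1` is an allylic cyanate, and the product `[O:6]=[C:5]=[N:3][CH2:1]/[CH:7]=[CH:9]/c1ccccn1` is an allylic isocyanate. In the reactant, C9 is a stereocentre with four different substituents: a hydrogen, the oxygen O6 of the cyanate group, the vinyl group made up of C7 and C1, and a pyridine ring, attached through the ring carbon next to the ring nitrogen. O6 links C9 to C5, and C5 is joined to the terminal nitrogen N3 by a triple bond. C7 bears one hydrogen and is joined by a double bond to C1, a methylene end with two hydrogens. The pyridine ring is the one substituent on the chain of reacting atoms apart from hydrogen. As drawn, that chain runs N3, C5, O6, C9, C7, C1, and its two terminal atoms are the pair that become bonded.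

The O6-C9 bond breaks and the N3-C1 bond forms. In the same step, four other bonds change order. C5-O6 rises to a double bond and N3-C5 drops to a double bond, so the cyanate group becomes the isocyanate group, with C5 between N3 and O6. C9-C7 rises to a double bond and C7-C1 drops to a single bond, so the double bond of the allyl unit moves along by one position. At the saddle point the reacting atoms form a ring of six atoms: N3, C5, O6, C9, C7 and C1.

In the product, the pyridine ring stays attached to C9, which now carries one hydrogen and is doubly bonded to C7. This double bond is drawn trans. The product has no stereocentre. C1 keeps its two hydrogens and is now attached to C7 and N3, and O6 is now the terminal atom of the isocyanate group. No hydrogen moves, the pyridine ring itself is unchanged, and neither structure carries a formal charge.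

At B3LYP-D3(BJ)/def2-SVP in the gas phase: electronic energies, counted from the minimum at the reactant end of the path; a bond's progress is the share made of its change in Wiberg bond order between the path's two ends. The step has a barrier of 8.6 kcal/mol and a reaction energy of -36.1 kcal/mol. The saddle point has N3-C1 at 2.67 Å (bond order 0.11) and O6-C9 at 1.99 Å (bond order 0.36). On the mean the two forming and breaking bonds have come 33% of their way at the saddle point; the 162 steps of its class computed alike show a median of 38%, eight of ten between 34% and 41%: this step lies at the lower edge of that span, within a point of its end. Of these steps the half with a reaction energy of -29.8 kcal/mol or under has its saddle points at a median of 36%, the other half at 40%: in this class the bonds have come less far at the saddle points of the more downhill steps; this step is of the more downhill half. Three classes, computed alike and ordered by their median reaction energies, each with that median and, behind it, the median of how far the bonds have come at its saddle points: 120 steps of the kind a 1,3-dipolar cycloaddition of an azomethine imine to an alkene: -37.5 kcal/mol, 31%; this step's own class, 162 steps: -29.8 kcal/mol, 38%; 32 steps of the kind a [2+2] cycloreversion of a cyclobutanone to a ketene and an alkene: +22.7 kcal/mol, 52%. In this step's class the bonds have come within 4 points of the class's median in eight of ten or more of the steps: so much to allow for on a next step of the class; less far the more downhill that next step is. For steps of this kind the more reliable ωB97M-V/def2-TZVP puts the reaction energy about 6 kcal/mol higher than B3LYP-D3(BJ)/def2-SVP does, which would make it about -30 kcal/mol for this step. ωB97M-V/def2-TZVP also gives this step a barrier of 14.7 kcal/mol. At ωB97M-V/def2-TZVP the median reaction energy for this step's class would be about -24 kcal/mol in place of -29.8 kcal/mol.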